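`CO[B:8](OC)[C@H:3]1[CH:1]=[CH:6][CH:7]=[C:9]1c1ccncc1>>CO[B:8](OC)[C:9]1(c2ccncc2)[CH:3]=[CH:1][CH:6]=[CH:7]1`

`CC[C:9]1=[CH:7][CH:6]=[CH:1][C@@H:3]1[B:8](OC)OC>>CC[C:9]1([B:8](OC)OC)[CH:7]=[CH:6][CH:1]=[CH:3]1`

Taken from left to right as drawn, the one reaction is a [1,5]-sigmatropic shift of a boryl group around a cyclopentadiene ring and so is the other.

Common to the 4-pyridyl member and the ethyl member are a five-membered carbon ring and a dimethoxyboryl group attached to it. On the left-hand side of each reaction, boron B8 is bonded to C3, a saturated ring carbon that bears a hydrogen and has C1 and C9 as its ring neighbours. On the right-hand side, B8 is bonded to C9, and that carbon is the saturated ring atom. Between the two sides, B8-C9 is the bond that forms and B8-C3 is the bond that breaks. Within the ring, C6-C1 drops to a single bond and C9-C7 drops to a single bond, while C3-C1 rises to a double bond and C7-C6 rises to a double bond.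

The one group that is changed is the substituent on C9. In the 4-pyridyl member it is a pyridine ring, attached through the carbon opposite its nitrogen; in the ethyl member it is an ethyl group. On the left-hand side this group stands on C9, a doubly bonded ring carbon next to C3, the atom that holds B8. On the right-hand side it stands on C9 as well, directly beside B8 on one carbon. On both sides, then, the group is attached to an atom whose bonds change.

For both members the reaction energy is taken between the reactant and the product, each at its lowest located minimum, right-hand side less left-hand side; the four reaction energies are electronic energies, computed for the gas phase; a difference of 1.0 kcal/mol or less is too close to call; above that, the lower reaction energy is the more negative or less positive one; the same structures, those optimised at B3LYP-D3(BJ)/def2-SVP, are used at both levels.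

For the reaction energy at B3LYP-D3(BJ)/def2-SVP the calculation returns 11.2 kcal/mol for the 4-pyridyl member and 5.7 kcal/mol for the ethyl member; the difference comes to 5.5 kcal/mol, and the lower value belongs to the ethyl member.

Taken at B3LYP-D3(BJ)/def2-TZVP, the reaction energy is 10.6 kcal/mol in the 4-pyridyl member's case and 5.9 kcal/mol in the ethyl member's, so that the ethyl member lies 4.7 kcal/mol lower.

Run the ethyl member's reaction forwards and the 4-pyridyl member's backwards, on paper: the energy of that exchange is the ethyl member's reaction energy less the 4-pyridyl member's.

Putting B3LYP-D3(BJ)/def2-TZVP in place of B3LYP-D3(BJ)/def2-SVP shifts the 4-pyridyl member's reaction energy by -0.6 kcal/mol and the ethyl member's by +0.2 kcal/mol; the difference reads -5.5 kcal/mol at B3LYP-D3(BJ)/def2-SVP and -4.7 kcal/mol at B3LYP-D3(BJ)/def2-TZVP and so changes by 0.8 kcal/mol.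

From 53 reactions of this class 71 pairs were formed and counted: 0.2 kcal/mol is the median size of a difference's change, 0.3 kcal/mol that of a reaction energy's shift; in eight pairs out of ten the change is 0.6 kcal/mol or less; ranking is possible at B3LYP-D3(BJ)/def2-SVP for 49 pairs: at B3LYP-D3(BJ)/def2-TZVP the ranking comes out the same in 46, opposite in none, too close to call in 3; that count includes this pair.

On a further pair from this class, take the difference at B3LYP-D3(BJ)/def2-TZVP to be its value at B3LYP-D3(BJ)/def2-SVP: within 0.6 kcal/mol of that value eight times out of ten; the ranking is kept in 46 of 49 ranked pairs; for a single reaction energy the median shift is 0.3 kcal/mol, above the difference's 0.2 kcal/mol yet under two times that; what is measured is the change of level, not the error of either level.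

In this pair the difference changes by 0.8 kcal/mol, outside the rule's 0.6 kcal/mol; the ethyl member stays the lower member, at B3LYP-D3(BJ)/def2-SVP and at B3LYP-D3(BJ)/def2-TZVP.

How often such an estimate holds was counted on some computed cases of the class; for further cases it may hold less often.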